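Bonds to make and break in `Cl[C:4]([CH:8]=[C:10]=[O:1])=[O:9].C1CC1[CH:7]=[O:6]>>Cl[C:4]1=[CH:8][C:10](=[O:1])[O:6][C@@H:7](C2CC2)[O:9]1`: O9-C7 and C10-O6 form, and none breaks outright. The step drawn here, read from left to right, is a [4+2] cycloaddition of an alpha-oxoketene with a carbonyl compound to a 1,3-dioxin-4-one. One molecule on the left is the ketene. C10 is its ketene carbon, double-bonded to O1 and to C8. C8 bears one hydrogen and is joined to C4, an acid chloride carbon with the chlorine on it and a double bond to O9. The other molecule on the left is cyclopropanecarbaldehyde: C7 is its aldehyde carbon, with one hydrogen, a cyclopropyl ring and a double bond to O6. The right side is one molecule, and it has a six-membered ring. Its ring atoms run C4, C8, C10, O6, C7, O9. O9-C4 drops to a single bond, C8-C10 drops to a single bond and C7-O6 drops to a single bond, and C4-C8 rises to a double bond. In the product, C4 is an alkene carbon bearing the chlorine, C10 is a ring carbonyl carbon with O1 outside the ring, and C7 is a stereocentre between the two ring oxygens O6 and O9, with the cyclopropyl ring and one hydrogen on it. The two levels differ in how the energy is computed, not in the structures: the geometries are those of B3LYP-D3(BJ)/def2-SVP; each reaction energy is taken between the separate, relaxed molecules of the two sides; electronic energies in the gas phase are used throughout. At B3LYP/def2-SVP this step's reaction energy is -13.9 kcal/mol; at B3LYP-D3(BJ)/def2-SVP it is -18.5 kcal/mol: the reaction energy shifts by -4.6 kcal/mol. Over 473 counted steps of this class, shifts run from -7.6 kcal/mol to -4.3 kcal/mol in eight cases of ten, with a median of -6.1 kcal/mol; this step, one of those counted, lies inside that span. As to a further step of the class, the estimate of the reaction energy at B3LYP-D3(BJ)/def2-SVP is the value at B3LYP/def2-SVP less 6.1 kcal/mol, with a margin of 1.8 kcal/mol (how far that span reaches from its median); it is the shift's spread that the margin measures: how near either level comes to the true value is another matter. This step by the rule: -13.9 kcal/mol less 6.1 kcal/mol comes to -20.0 kcal/mol; the calculation at B3LYP-D3(BJ)/def2-SVP has -18.5 kcal/mol, a gap of 1.5 kcal/mol, inside the margin.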